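`O=[C:5]([N:8]=[N+:6]=[N-:7])[CH2:2]COc1ccccc1>>[N:7]#[N:6].O=[C:5]=[N:8][CH2:2]COc1ccccc1`

`CC(C)CC[CH2:2][C:5](=O)[N:8]=[N+:6]=[N-:7]>>CC(C)CC[CH2:2][N:8]=[C:5]=O.[N:6]#[N:7]`

The pair shown is made of two reactions of a single class: each time, from left to right as drawn, a Curtius rearrangement.

The working end is the same in both reactions: a carbonyl carbon, C5, joined to the chain methylene C2 and to an azide through N8, with N6 and N7 at the outer end of the azide. On the left-hand side of the phenoxy member and of the isobutyl member stands one molecule, an acyl azide. On the right-hand side each has two molecules: dinitrogen, made of N6 and N7, and an isocyanate. The bookkeeping of bonds is common to both members. The right-hand side has a new bond, C2-N8, which the left-hand side lacks. C2-C5 is gone, and N8-N6 is gone as well. C5-N8 rises to a double bond, and N6-N7 rises to a triple bond. One group differs: the phenoxy member carries a phenoxy group where the isobutyl member carries an isobutyl group. In each member that group stands on the methylene next to C2, on the left-hand and right-hand side alike, with that methylene between the group and C2.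

The same structures, those optimised in the gas phase, are used in both media; the four reaction energies are electronic energies, computed at B3LYP-D3(BJ)/def2-SVP; a difference of 1.0 kcal/mol or less is too close to call; above that, the lower reaction energy is the more negative or less positive one; right-hand side less left-hand side, taken between the separate, relaxed molecules of the two sides: that is either member's reaction energy.

The phenoxy member has a reaction energy of -45.3 kcal/mol in the gas phase, the isobutyl member one of -43.2 kcal/mol; the difference comes to 2.1 kcal/mol, and the lower value belongs to the phenoxy member.

The reaction energies in a conductor-like polarizable continuum model of acetonitrile are -44.3 kcal/mol (the phenoxy member) and -42.8 kcal/mol (the isobutyl member): a difference of 1.5 kcal/mol, and the phenoxy member lies lower.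

The isobutyl member's reaction energy less the phenoxy member's equals the energy of an exchange on paper, in which the isobutyl member's reaction runs forwards and the phenoxy member's backwards.

From the gas phase to the conductor-like model of acetonitrile, +1.0 kcal/mol is the shift of the phenoxy member's reaction energy and +0.4 kcal/mol that of the isobutyl member's; the difference between the two changes by 0.6 kcal/mol, from +2.1 kcal/mol to +1.5 kcal/mol.

In this class, where 297 pairs of 203 reactions are counted, the median shift of a reaction energy is 0.6 kcal/mol in size, the median change of a difference 0.4 kcal/mol; eight in ten differences change by 0.9 kcal/mol or less; ranking is possible in the gas phase for 148 pairs: in the conductor-like model of acetonitrile the ranking comes out the same in 124, opposite in none, too close to call in 24; the pairs counted for the class include this pair.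

In the case of one more pair from this class, take the difference as it stands in the gas phase and use that value in the conductor-like model of acetonitrile: eight pairs out of ten stay within 0.9 kcal/mol; of the 148 ranked pairs the ranking survives in 124; for a single reaction energy the median shift is 0.6 kcal/mol: above a difference's 0.4 kcal/mol, yet under twice that; agreement between the two settings is counted; the accuracy of the continuum model is a separate matter.

Held against that rule, this pair's difference changes by 0.6 kcal/mol, within the rule's 0.9 kcal/mol; in the gas phase as in the conductor-like model of acetonitrile, the lower reaction energy belongs to the phenoxy member.

How often such an estimate holds was counted on some computed cases of the class; for further cases it may hold less often.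

The gas-phase reaction energies are better taken from ωB97M-V/def2-TZVP, which on the same geometries gives -54.4 kcal/mol for the phenoxy member and -52.0 kcal/mol for the isobutyl member.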